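Student: How high is the barrier when these two molecules close to a ring, and what does the transition state look like?

On seeing the structures, the forecaster thought of a cycloaddition in which both new bonds are made in the same step. Let me name the players, and then go on with that reasoning. In the calculation's naming, partner A is `CC(=O)[CH:6]=[N+:4]=[N-:5]`, which bears N4, N5 and C6, and partner B is `[CH2:7]=[CH:3]COC`, which bears C3 and C7. As drawn, C6 carries the acetyl group and is joined to N4, which is joined to the terminal N5. In the other molecule C3 carries the methoxymethyl group and C7 is the unsubstituted methylene end. The product `COC[C@@H:3]1[CH2:7][C@H:6](C(C)=O)[N:4]=[N:5]1` has a ring of five atoms, so C6-C7 forms and N5-C3 forms, and C7-C3 and C6-N4 each drop to a single bond.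

Now the rest of the reasoning. The forecaster reasoned that the acetyl group would make the carbon end of the diazo unit poor in electrons. It reasoned that the filled orbital of the alkene would therefore feed the empty orbital of the diazoketone. The forecaster thought that the methoxymethyl group would push the alkene's filled orbital toward the unsubstituted carbon. From this mismatch of the two ends it expected the carbon-carbon contact to be the shorter of the two at the saddle point, and it expected the nitrogen-carbon contact to be the longer one. On the barrier, the forecaster argued that conjugation with the carbonyl group would make the diazo unit costly to bend, and that the alkene would give little help. It also expected the cost of binding two partners into one ring to count in the free energy. Since both new bonds should still be long and the diazo unit should be only partly bent, the forecaster judged that the saddle point would come early.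

Let us take the geometry in hand. The reacting atoms form a ring of five atoms at the saddle point, and the optimised structure there has C6-C7 at 2.21 Å at the transition state. On that contact, the forecast of 2.20 Å for C6-C7 is 0.01 Å shorter than the calculated value and counts as a hit. The other closing contact is found as N5-C3 at 2.22 Å. The forecast of 2.50 Å for N5-C3 is 0.28 Å longer than the calculated value. For scale, the finished ring shows C6-C7 at 1.55 Å at the product end of the path and N5-C3 at 1.49 Å.

Lengths are one way to ask how far a bond has come; bond orders are another. A word on terms: by bond order is meant the Wiberg bond order in the IAO basis, by charge the IAO charge, at B3LYP-D3(BJ)/def2-SVP. Counted this way, C6-C7 has covered 37% of the way to its product bond order at the transition state, and N5-C3 has covered 33% of the way to its product bond order. The bonds already present answer too: the saddle point has a bond order of 1.56 for C7-C3 and a bond order of 2.27 for N4-N5. As for where on the path this point lies, the blind forecast that the transition state would be early holds: the saddle point is early.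

That leaves your question about the height. The convention must come before any energy: what follows is free energy (harmonic, 1 atm) at ωB97M-V/def2-TZVP on geometries from B3LYP-D3(BJ)/def2-SVP in the gas phase wherever nothing else is named, with each barrier counted from the complex of the two partners. It helps to see what bending each molecule costs, and here the 23.1 kcal/mol of electronic energy to distort partner A, the 8.1 kcal/mol of electronic energy to distort partner B and the electronic interaction energy of -20.1 kcal/mol between them add up to the barrier of 11.1 kcal/mol in electronic energy above the separated molecules at B3LYP-D3(BJ)/def2-SVP in the gas phase. The other end of the path gives a -23.0 kcal/mol reaction energy in free energy (harmonic, 1 atm) between the minima at the two ends of the path at ωB97M-V/def2-TZVP//B3LYP-D3(BJ)/def2-SVP in the gas phase. For the climb itself the calculation finds a 24.8 kcal/mol barrier in free energy (harmonic, 1 atm) above the complex of the two partners at ωB97M-V/def2-TZVP//B3LYP-D3(BJ)/def2-SVP in the gas phase. Set against this number, the blind forecast of 22.0 kcal/mol for the barrier in free energy (harmonic, 1 atm) above the complex of the two partners at ωB97M-V/def2-TZVP//B3LYP-D3(BJ)/def2-SVP in the gas phase lies 2.8 kcal/mol under the calculated value.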